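The question: what are the molecules on both sides of this step, which bonds between labelled atoms change, and how does the step stand in its class?

The reactant `CC[n:2]1[n:5][c:8](-c2ncco2)[o:7][c:9]1=O` carries an ethyl group on N2, an oxazole ring on C8 and a carbonyl oxygen on C9. The reaction as drawn is `CC[n:2]1[n:5][c:8](-c2ncco2)[o:7][c:9]1=O>>CC[N-:2][N+:5]#[C:8]c1ncco1.O=[C:9]=[O:7]`. The step drawn here, read from left to right, is a loss of carbon dioxide from a 1,3,4-oxadiazol-2(3H)-one to a nitrile imine.

Both rings of the reactant have five atoms. The ring that reacts runs from N2 through N5, C8, O7 and C9 back to N2. Two separate molecules stand on the product side. In the first, `CC[N-:2][N+:5]#[C:8]c1ncco1`, N2 bears the ethyl group and a formal negative charge, N5 bears a formal positive charge, and C8 bears the oxazole ring. The second, `O=[C:9]=[O:7]`, is carbon dioxide, with C9 bonded to O7 and to the carbonyl oxygen of the reactant. Two bonds break: C8-O7 and N2-C9. No bond forms between atoms that were apart in the reactant. C9-O7 rises to a double bond, and C8-N5 is drawn as a triple bond on the product side.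

The geometries come from B3LYP-D3(BJ)/def2-SVP and stay the same at both levels; all energies are electronic energies in the gas phase; each reaction energy is taken between the separate, relaxed molecules of the two sides. This step's reaction energy reads 40.7 kcal/mol at B3LYP/def2-SVP and 45.2 kcal/mol at B3LYP-D3(BJ)/def2-SVP: a shift of +4.5 kcal/mol. Among the 111 steps counted for this class, the same change of level shifts the reaction energy by +4.6 kcal/mol in the median, by +3.9 kcal/mol to +5.1 kcal/mol in eight of ten; this step, one of those counted, lies inside that span. As to a further step of the class, its reaction energy at B3LYP/def2-SVP plus 4.6 kcal/mol stands for the one at B3LYP-D3(BJ)/def2-SVP, allowing 0.7 kcal/mol, as far as that span reaches from the median; such a margin covers the move from one level to the other and says nothing of the error left at the second. Worked on this step, 40.7 kcal/mol plus 4.6 kcal/mol makes 45.3 kcal/mol, where B3LYP-D3(BJ)/def2-SVP gives 45.2 kcal/mol; the difference, 0.1 kcal/mol, is inside the margin.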